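`C/N=C/[O:3][CH2:4][CH3:7]`

Three atoms make up the ring at the saddle point where everything happens: C4, H4 and C7. Worth drawing out before touching any energy. The reactant is `C/N=C/[O:3][CH2:4][CH3:7]`, an ethyl group hanging on O3, with C4 as the carbon next to oxygen, H4 one of its hydrogens and C7 the methyl carbon.

Reading the whole step, `C/N=C/[O:3][CH2:4][CH3:7]>>C/N=C/[O+:3]=[CH-:4].[CH4:7]`, bond by bond. C7-C4 breaks. C4-H4 breaks. C7-H4 forms. So H4 hops from C4 onto the neighbouring methyl carbon while that carbon lets go of C4, and the methyl group leaves with H4 as methane, `C`. What stays is `C/N=C/[O+:3]=[CH-:4]`. In the drawing C4 keeps one hydrogen and carries a formal negative charge, O3 carries a formal positive charge, and C4-O3 rises to a double bond. The rest of the chain, the carbon-nitrogen double bond and its methyl group, is drawn the same on both sides.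

Questions for myself. How high is the climb for expelling methane through this ring? How much does the answer move when the same structures are re-evaluated at other levels? The saddle point and the minima on both sides were optimised at B3LYP-D3(BJ)/def2-SVP, and the other levels are single points on those structures.

Convention, once: energies are given in electronic energy at B3LYP-D3(BJ)/def2-SVP in the gas phase, unless something else is named, and a barrier is counted from the minimum at the reactant end of the path.

At the geometry's own level the calculation gives a 91.1 kcal/mol barrier in electronic energy above the minimum at the reactant end of the path at B3LYP-D3(BJ)/def2-SVP in the gas phase. The end point of the path comes out with an 81.8 kcal/mol reaction energy in electronic energy between the minima at the two ends of the path at B3LYP-D3(BJ)/def2-SVP in the gas phase.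

Next, the version that has the same name minus the correction term. Here the calculation gives a 91.2 kcal/mol barrier in electronic energy above the minimum at the reactant end of the path at B3LYP/def2-SVP//B3LYP-D3(BJ)/def2-SVP in the gas phase. As for the shift, set against B3LYP-D3(BJ)/def2-SVP, B3LYP/def2-SVP//B3LYP-D3(BJ)/def2-SVP moves the barrier, counted from the minimum at the reactant end of the path, by 0.0 kcal/mol, which counts as about the same, both in electronic energy in the gas phase. For the two ends of the path the calculation gives an 80.5 kcal/mol reaction energy in electronic energy between the minima at the two ends of the path at B3LYP/def2-SVP//B3LYP-D3(BJ)/def2-SVP in the gas phase.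

Then the third level, where both parts of the name differ. The calculation gives a 93.6 kcal/mol barrier in electronic energy above the minimum at the reactant end of the path at ωB97M-V/def2-TZVP//B3LYP-D3(BJ)/def2-SVP in the gas phase, and for the ends of the path a 78.5 kcal/mol reaction energy in electronic energy between the minima at the two ends of the path at ωB97M-V/def2-TZVP//B3LYP-D3(BJ)/def2-SVP in the gas phase. As for the shift in the climb, set against B3LYP-D3(BJ)/def2-SVP, ωB97M-V/def2-TZVP//B3LYP-D3(BJ)/def2-SVP raises the barrier, counted from the minimum at the reactant end of the path, by 2.5 kcal/mol, both in electronic energy in the gas phase.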